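Class, put this step in front of you and read it with me: `c1ccccc1COC(=O)[C@H]([C@H]1ON=C(Br)C1)[NH2+:3][C@@:7]([O-:8])(C)Oc1ccccc1.[nH:5]1[c:9](=[O:1])cccc1>>c1ccc(cc1)COC(=O)[C@@H]([NH:3][C@:7](Oc1ccccc1)(C)[OH:8])[C@H]1ON=C(Br)C1.c1c[c:9]([n:5]cc1)[OH:1]`. The forecaster thought the pyridone would act as a shuttle working at both of its ends. Its N5 would give H5 to the alkoxide O8, and its O1 would take H3 from the ammonium N3.

The change drawn is a proton relay by way of 2-pyridone that turns a zwitterionic tetrahedral adduct into the neutral one.

What can you read off the drawing for yourself? In the substrate, C7 bears a methyl group, a phenoxy group, N3 and O8. N3 carries H3 and a positive charge, and O8 carries a negative charge. N3 is also joined to a carbon with a benzyl ester group and a five-membered ring that bears a bromine. In the pyridone, H5 is bonded to N5, and O1 is double-bonded to C9. In the products, the former H5 is bonded to O8 and the former H3 to O1. Two bonds form, O8-H5 and H3-O1, and two break, N3-H3 and N5-H5.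

How high should the barrier be? The forecaster reasoned that nothing in the gas phase would stabilise the separated charges. The substrate should therefore lie very high in energy, and neutralising it should be strongly downhill. The phenoxy group on C7 should temper the alkoxide somewhat, but the forecaster judged that it would remain a strong base. The forecaster thought the ammonium would be quite acidic, since the alkyl group on its nitrogen should be electron-poor. The forecaster concluded that the reactants would sit in a shallow well. It reasoned that thermal corrections could make the free energy barrier smaller still, since zero-point energy of the proton would be lost at the transition state.

And what should the transition state look like? The forecaster pictured a concerted but asynchronous transfer. It reasoned that the alkoxide would pull H5 first, and that this would build negative charge on O1 and drive H3 off N3. The forecaster expected a transition state early for H3, because the driving force would be large. H3 should stay closer to N3, with N3-H3 stretched only modestly and the H3-O1 contact long.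

Now to the calculation. The source of the energies and structures is OrbMol v2 (a neural network potential). A word on the energies: values are gas-phase free energy (298 K and 1 atm, Grimme's treatment of low modes), counted from the minimum on the reactant side; at the start of the path the molecules form a single complex.

What does the step release overall? The calculation shows a reaction energy of -6.3 kcal/mol from one end of the path to the other, with the products still together as one complex.

How high is the climb? The calculation arrives at a barrier that comes to 1.5 kcal/mol, and the blind guess of 2.0 kcal/mol for the barrier lay 0.5 kcal/mol too high. A single conformer and arrangement of the partners was followed, and a lower one may exist.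

Turn now to the geometry, with the two bonds that break. The computed structure has N3-H3 of length 1.04 Å at the path's start and N5-H5 at 1.05 Å at the reactant end of the path.

Take the proton H5 next. The saddle point shows an N5-H5 distance of 1.31 Å in the transition structure and O8-H5 at 1.19 Å at the saddle. Set beside these stands O8-H5 at 0.99 Å in the path's last minimum.

How far has each bond changed? GFN2-xTB supplied the Wiberg bond orders. Around H5 you find a bond order of 0.47 for O8-H5 at the saddle point and a bond order of 0.41 for N5-H5. The two carbon-oxygen bonds come with a bond order of 1.13 for C7-O8 and a bond order of 1.39 for O1-C9. Around H3 you find a bond order of 0.68 for N3-H3 and a bond order of 0.20 for H3-O1.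

What about the lengths around H3, the proton that O1 takes up? The computed structure shows N3-H3 at 1.10 Å in the transition state, and the guess of 1.14 Å for N3-H3 proved 0.04 Å too long. On the oxygen side the calculation finds an H3-O1 length of 1.48 Å at the saddle, and the guess of 1.45 Å for H3-O1 turned out 0.03 Å too short. The potential approximates ωB97M-V/def2-TZVPD. To match DFT on similar steps, the energy of the saddle point was lowered by three tenths of a kcal/mol.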